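How high is the barrier of the step `COc1cc(Nc2nc3c(c(N(C)C)n2)C=CC[N@+:6]([CH2:9][CH:3]=[CH2:8])([O-:7])[C@@H]3c2ccccc2)ccc1-n1cnc(Cl)c1>>c1c(-n2cnc(c2)Cl)c(cc(c1)Nc1nc(c2c([C@@H](c3ccccc3)[N:6](CC=C2)[O:7][CH2:8][CH:3]=[CH2:9])n1)N(C)C)OC`, and how long are C8-O7 and C9-N6 at its transition state?

On seeing the structures, the forecaster reasoned that an allyl group would shift from nitrogen to oxygen through one cyclic array. In the reactant, N6 bears a formal positive charge and O7 a formal negative charge, and the allyl chain of C9, C3 and C8 hangs on N6 through C9, with a double bond between C3 and C8. In the product, N6 is neutral and bonded to O7, and O7 carries the allyl chain through C8. C8-O7 forms and C9-N6 breaks; C3-C9 rises to a double bond and C8-C3 turns into a single bond. This is a [2,3]-sigmatropic shift of an N-allyl amine oxide.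

The forecaster argued that the anionic oxygen would be a good nucleophile and that the nitrogen would be a good leaving group. It expected a large driving force, since a charge-separated unit would be neutralised and a strong carbon-oxygen bond would be gained. The forecaster concluded that this should favour an early transition state. Imperfect orbital overlap in the cyclic array should still cost energy at that transition state. The forecaster judged that both partial bonds should be long there. C8-O7 should stand above a normal single bond, given the early character. C9-N6 should be stretched beyond a normal value.

Both energies and geometries were computed with the neural network potential OrbMol v2. The measure is gas-phase electronic energy, from the starting minimum, where nothing else is named. Overall, the step comes out with a reaction energy of -11.2 kcal/mol between the minima at either end. For the height asked about in the question, the calculation arrives at a barrier that comes to 22.2 kcal/mol. The blind forecast of 17.0 kcal/mol for the barrier came out 5.2 kcal/mol too low. The path was followed from a single starting conformer.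

Now the bonds. The bond orders are Wiberg's, taken from GFN2-xTB. The allyl unit has a bond order of 1.48 for C3-C9 in the transition structure beside a bond order of 1.42 for C8-C3. The two bonds to the heteroatoms have a bond order of 0.44 for C8-O7 beside a bond order of 0.36 for C9-N6. By these bond orders, the transition state lies later than the early one that the forecaster expected.

The forming bond shows C8-O7 measuring 1.43 Å at the end of the path and a C8-O7 distance of 1.94 Å at the saddle point. The forecast of 2.10 Å for C8-O7 turned out 0.16 Å too long. The breaking bond shows C9-N6 at 1.52 Å at the reactant end of the path and a C9-N6 distance of 2.00 Å at the transition state. The guess of 1.97 Å for C9-N6 lay 0.03 Å too short. The potential was fitted to ωB97M-V with def2-TZVPD. The energy of the saddle point was lowered by three tenths of a kcal/mol, a shift fitted to DFT on like steps.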